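`c1ccc([C:6]#[N+:3][CH2-:2])cc1.C[N:1]=[CH2:5]`

A phenyl ring sits on C6 of `c1ccc([C:6]#[N+:3][CH2-:2])cc1`. C6 is triple-bonded to N3, and N3 carries the methylene end C2. In `C[N:1]=[CH2:5]` a methyl group sits on N1, and N1 is double-bonded to the methylene end C5. Drawn in full, the step reads `c1ccc([C:6]#[N+:3][CH2-:2])cc1.C[N:1]=[CH2:5]>>C[N:1]1[CH2:2][N:3]=[C:6](c2ccccc2)[CH2:5]1`.

The step drawn here, read from left to right, is a 1,3-dipolar cycloaddition of a nitrile ylide to an imine.

Which bonds have to change? Two bonds form, C6-C5 and C2-N1, and they close a five-membered ring of N1, C2, N3, C6 and C5. The phenyl ring stays on C6 and the methyl group stays on N1. C5-N1 drops to a single bond, and C6-N3 drops to a double bond.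

The saddle point and the minima on both sides were optimised at B3LYP-D3(BJ)/def2-SVP, and every other level here is a single point on those structures. Two questions stay open for each level: how high is the barrier, and what is the reaction energy?

For the energies, the level is B3LYP-D3(BJ)/def2-SVP in the gas phase and the energies are given in electronic energy, unless something else is named; a barrier is counted from the separated molecules.

What comes out at the level of the optimisation? The calculation gives a barrier of 2.4 kcal/mol in electronic energy above the separated molecules at B3LYP-D3(BJ)/def2-SVP in the gas phase. For the two ends of the step, it finds a reaction energy of -64.8 kcal/mol in electronic energy between the separate, relaxed molecules of the two sides at B3LYP-D3(BJ)/def2-SVP in the gas phase.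

What does M06-2X/6-31G(d) give as a single point? The saddle point stands at a barrier of 3.0 kcal/mol in electronic energy above the separated molecules at M06-2X/6-31G(d)//B3LYP-D3(BJ)/def2-SVP in the gas phase. The two ends of the step come out with a reaction energy of -72.9 kcal/mol in electronic energy between the separate, relaxed molecules of the two sides at M06-2X/6-31G(d)//B3LYP-D3(BJ)/def2-SVP in the gas phase. Set against B3LYP-D3(BJ)/def2-SVP, M06-2X/6-31G(d)//B3LYP-D3(BJ)/def2-SVP moves the barrier, counted from the separated molecules, by 0.6 kcal/mol, which counts as about the same, both in electronic energy in the gas phase.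

Next the basis set changes: what does M06-2X/def2-TZVP give? Here the saddle point stands at a barrier of 5.4 kcal/mol in electronic energy above the separated molecules at M06-2X/def2-TZVP//B3LYP-D3(BJ)/def2-SVP in the gas phase. The two ends of the step come out with a reaction energy of -67.2 kcal/mol in electronic energy between the separate, relaxed molecules of the two sides at M06-2X/def2-TZVP//B3LYP-D3(BJ)/def2-SVP in the gas phase. Set against B3LYP-D3(BJ)/def2-SVP, M06-2X/def2-TZVP//B3LYP-D3(BJ)/def2-SVP raises the barrier, counted from the separated molecules, by 3.0 kcal/mol, both in electronic energy in the gas phase.

And with another functional on that basis set, at ωB97M-V/def2-TZVP? This single point places the saddle point at a barrier of 5.0 kcal/mol in electronic energy above the separated molecules at ωB97M-V/def2-TZVP//B3LYP-D3(BJ)/def2-SVP in the gas phase. For the two ends of the step, it yields a reaction energy of -69.7 kcal/mol in electronic energy between the separate, relaxed molecules of the two sides at ωB97M-V/def2-TZVP//B3LYP-D3(BJ)/def2-SVP in the gas phase. Set against B3LYP-D3(BJ)/def2-SVP, ωB97M-V/def2-TZVP//B3LYP-D3(BJ)/def2-SVP raises the barrier, counted from the separated molecules, by 2.6 kcal/mol, both in electronic energy in the gas phase.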